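At the reactant end of the path stand two partners, `[S-][N+]#Cc1ccccc1` and `C/C=C/OC(F)(F)F`. The whole step is drawn as `c1ccc([C:6]#[N+:1][S-:3])cc1.C/[CH:9]=[CH:4]/OC(F)(F)F>>C[C@H:9]1[S:3][N:1]=[C:6](c2ccccc2)[C@@H:4]1OC(F)(F)F`. The step drawn here, read from left to right, is a 1,3-dipolar cycloaddition of a nitrile sulfide to an alkene.

The nitrile sulfide carries a phenyl ring on C6, and its three-atom chain is drawn with a triple bond between C6 and N1 and a single bond between N1 and S3. N1 bears a formal positive charge and S3 a formal negative one. The alkene joins C9, which bears a methyl group, to C4, which bears a trifluoromethoxy group, and these two groups are drawn trans across the double bond. Two bonds form in the step as drawn: C6-C4 joins the phenyl-bearing carbon to the oxygen-bearing alkene carbon, and S3-C9 joins the sulfur to the methyl-bearing carbon. C4-C9 drops to a single bond. C6-N1 is drawn triple on the reactant side and double on the product side. The sulfur-nitrogen bond is drawn single on both sides. In the product, `C[C@H:9]1[S:3][N:1]=[C:6](c2ccccc2)[C@@H:4]1OC(F)(F)F`, one sulfur, one nitrogen and three carbon atoms make up a five-membered ring. The methyl and trifluoromethoxy groups stand on neighbouring ring atoms, C9 and C4, and the phenyl ring stays on C6.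

Unless something else is named, barriers are counted from the complex of the two partners and given in electronic energy, in the gas phase, at B3LYP-D3(BJ)/def2-SVP. By bond order is meant the Wiberg bond order in the IAO basis, by charge the IAO charge.

How far apart do C6 and C4, and S3 and C9, stand at the opening of the stretch in which these bonds change? 1% into the stretch of the path in which the bonds change, the electronic energy at B3LYP-D3(BJ)/def2-SVP in the gas phase stands at 9.6 kcal/mol above the complex of the two partners; C6-C4 is 2.64 Å long (bond order 0.04), S3-C9 is 3.00 Å long (0.06).

How high is the barrier to joining the two partners? In the calculation the climb to the saddle point comes out as a 15.9 kcal/mol barrier at B3LYP-D3(BJ)/def2-SVP in the gas phase, in electronic energy, above the complex of the two partners. Beside it stands an 18.4 kcal/mol barrier at ωB97M-V/def2-TZVP//B3LYP-D3(BJ)/def2-SVP in the gas phase, in electronic energy, above the complex of the two partners.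

Where does the transition state lie? 38% of the stretch of the path in which the bonds change lies before the transition state. Early or late is judged here by the bond orders: on average the two forming bonds have come 29% of their way at the transition state (early under 40%, late over 60%), which makes it early; the place on the way, in per cent of the stretch, is a second measure. The path runs in one stage.

The two forming bonds to read again are C6-C4 and S3-C9. 76% into the stretch of the path in which the bonds change, the electronic energy at B3LYP-D3(BJ)/def2-SVP in the gas phase stands at 4.8 kcal/mol below the complex of the two partners; C6-C4 is 1.71 Å long (bond order 0.85), S3-C9 is 2.38 Å long (0.74). The point at 76% of that stretch is not the path's end: its energy stands 29.2 kcal/mol above the minimum at the product end of the path. The calculation finds a -34.0 kcal/mol reaction energy at B3LYP-D3(BJ)/def2-SVP in the gas phase, in electronic energy, between the minima at the two ends of the path. On the same geometries the more reliable ωB97M-V/def2-TZVP gives this step a reaction energy of -43.3 kcal/mol.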